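`[CH2:3]=[N+:6]=[N-:8].CN(C)C(=O)[C:9](C)=[CH2:7]`

Note to self, one step only. The ring to hold in mind stands at the transition state: five reacting atoms, C3, N6, N8, C9 and C7, taken from this reaction: `[CH2:3]=[N+:6]=[N-:8].CN(C)C(=O)[C:9](C)=[CH2:7]>>CN(C)C(=O)[C@:9]1(C)[N:8]=[N:6][CH2:3][CH2:7]1`. On the left are two molecules. One is diazomethane: the methylene carbon C3 is double-bonded to N6, which bears the formal plus charge, and N6 is double-bonded to the end nitrogen N8, which bears the formal minus charge. The other is an alkene: C7 is a methylene end, double-bonded to C9, and C9 bears a methyl group and the dimethylamide group, attached through its carbonyl carbon. Now read the labels on the right. C3 is joined to C7, so the two methylene carbons end up bonded to each other. N8 is joined to C9, the carbon with the substituents. So C3-C7 is a new bond, N8-C9 is a new bond, and two bonds form in the same step. C3-N6 drops to a single bond, and C7-C9 drops to a single bond. The formal charges are gone from the product. N6 and N8 are joined by a double bond as drawn, with N6 holding C3 and N8 holding C9. The product as drawn has a five-membered ring of C9, N8, N6, C3 and C7, with the two nitrogens side by side. C9 carries the methyl group, the dimethylamide group, N8 and C7, and the drawing gives it one configuration. At the transition state the amide carbonyl group is s-cis to the reacting C7-C9 double bond. What remains is the height of the barrier to that saddle point.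

No structure was relaxed in a solvent: each number there rests on single points at the gas-phase geometries and is set against the gas phase; energies are electronic, at B3LYP-D3(BJ)/def2-SVP, the barrier counted from the complex of the two partners; 0.5 kcal/mol or less counts as about the same. For this cycloaddition the calculation gives a barrier of 15.9 kcal/mol in the gas phase. Acetonitrile lowers the barrier by 0.5 kcal/mol in the conductor-like model and lowers it by 1.3 kcal/mol in SMD: the first counts as about the same as in the gas phase. The dimethylamide group stays on C9 from start to end. Toluene lowers the barrier by 0.2 kcal/mol in the conductor-like model and lowers it by 1.1 kcal/mol in SMD: the first counts as about the same as in the gas phase. Between the two solvents in the conductor-like model the barrier differs by 0.3 kcal/mol, which counts as about the same. By charge is meant the IAO charge. The labelled atoms are C3 of the methylene end, N6 and N8 of the diazo unit, and C7 and C9 of the alkene; at them C3-C7 and N8-C9 form, and C3-N6 and C7-C9 each drop to a single bond. At the transition state the labelled atoms bear 0.28 e less charge, signs aside, than at the reactant end of the path. In every 100 steps computed alike whose labelled atoms bear over 0.10 e less charge, signs aside, at the transition state, acetonitrile in the conductor-like model lowers the barrier in 31, raises it in 32 and leaves it about the same in 37: this step belongs to the 37 with about the same barrier; in SMD acetonitrile lowers this step's barrier.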